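What barrier and what reaction energy does each level of theory give for the step `C[CH2:8][OH:5].C/[N:1]=[CH:3]/CC(F)F>>C[CH:8]=[O:5].C[NH:1][CH2:3]CC(F)F`?

The structures come first. In the alcohol `C[CH2:8][OH:5]`, C8 carries O5, a methyl group, H8 and one further hydrogen, and O5 carries H5. In the imine `C/[N:1]=[CH:3]/CC(F)F`, N1 carries a methyl group and is double-bonded to C3. C3 bears one hydrogen and a methylene group, and that methylene group is joined to a carbon with two fluorines and one hydrogen. The product side holds `C[CH:8]=[O:5]` and `C[NH:1][CH2:3]CC(F)F`. Comparing the two sides, H8-C8 and O5-H5 break, while H8-C3 and H5-N1 form. C8-O5 rises to a double bond, and C3-N1 drops to a single bond. Both transferred hydrogens come from the alcohol and both end on the imine. Neither fluorine-bearing carbon nor either methyl group is among the reacting atoms.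

As drawn, from left to right, this step is an uncatalysed transfer of two hydrogens from an alcohol to an imine.

The saddle point and the minima on both sides were optimised at B3LYP-D3(BJ)/def2-SVP in the gas phase, and every other level is a single point on those geometries. How high is the barrier at the level of the geometry, and how far from that value does it stand at each other level? What reaction energy goes with each?

Unless something else is named, an energy here is an electronic energy at B3LYP-D3(BJ)/def2-SVP in the gas phase and a barrier is counted from the separated molecules.

For the level of the geometry, the calculation finds a barrier that comes to 18.3 kcal/mol above the separated molecules, in electronic energy at B3LYP-D3(BJ)/def2-SVP in the gas phase. The step as a whole comes with a reaction energy of -8.0 kcal/mol between the separate, relaxed molecules of the two sides, in electronic energy at B3LYP-D3(BJ)/def2-SVP in the gas phase.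

Next comes M06-2X/6-311+G(d,p). Its single points give a barrier that comes to 28.4 kcal/mol above the separated molecules, in electronic energy at M06-2X/6-311+G(d,p)//B3LYP-D3(BJ)/def2-SVP in the gas phase. For the step as a whole they give a reaction energy of -5.5 kcal/mol between the separate, relaxed molecules of the two sides, in electronic energy at M06-2X/6-311+G(d,p)//B3LYP-D3(BJ)/def2-SVP in the gas phase. What is the shift? Set against B3LYP-D3(BJ)/def2-SVP, M06-2X/6-311+G(d,p)//B3LYP-D3(BJ)/def2-SVP raises the barrier, counted from the separated molecules, by 10.1 kcal/mol; both barriers are in electronic energy in the gas phase.

One more basis set remains: what do the single points at M06-2X/def2-TZVP give? The answer for the saddle point is a barrier that comes to 28.8 kcal/mol above the separated molecules, in electronic energy at M06-2X/def2-TZVP//B3LYP-D3(BJ)/def2-SVP in the gas phase. For the step as a whole, the answer is a reaction energy of -5.1 kcal/mol between the separate, relaxed molecules of the two sides, in electronic energy at M06-2X/def2-TZVP//B3LYP-D3(BJ)/def2-SVP in the gas phase. The shift completes the answer: set against B3LYP-D3(BJ)/def2-SVP, M06-2X/def2-TZVP//B3LYP-D3(BJ)/def2-SVP raises the barrier, counted from the separated molecules, by 10.5 kcal/mol; both barriers are in electronic energy in the gas phase.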